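At the reactant end of the path every bond stands as drawn on the left of `CS(=O)(=O)[N:5]=[N+:6]=[N-:2].O=C[CH:8]=[CH2:3]>>CS(=O)(=O)[N:5]1[N:6]=[N:2][CH2:3][C@@H:8]1C=O`. In the azide, N5 carries the methylsulfonyl group and is joined to N6, the central atom of the chain, which bears the formal positive charge. N2 is the terminal atom and bears the formal negative charge. The chain is drawn with two double bonds, N5-N6 and N6-N2. In the alkene, C3 is a methylene end, and C8 carries a hydrogen and the carbonyl group.

As drawn, from left to right, this step is a 1,3-dipolar cycloaddition of an azide to an alkene.

Two bonds form, N5-C8 and N2-C3. The ring that they close runs N5, N6, N2, C3, C8 and back to N5, and it has five members. The methylsulfonyl group stays on N5 and the carbonyl group stays on C8, outside the ring. C8 is a stereocentre in the drawn product, `CS(=O)(=O)[N:5]1[N:6]=[N:2][CH2:3][C@@H:8]1C=O`. In the same step N5-N6 drops to a single bond, and C8-C3 drops to a single bond. N6-N2 is drawn double on both sides. What stays open is the height of the barrier and the place of the transition state on the path.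

By bond order is meant the Wiberg bond order in the IAO basis, by charge the IAO charge. Along the path, unless something else is named, an energy here is an electronic energy at B3LYP-D3(BJ)/def2-SVP in the gas phase and a barrier is counted from the complex of the two partners. For the atom pairs N5, C8 and N2, C3, the point at 25% of the stretch of the path in which the bonds change has an electronic energy at B3LYP-D3(BJ)/def2-SVP in the gas phase of 17.0 kcal/mol above the complex of the two partners, with 2.36 Å for N5-C8 (bond order 0.12), 2.28 Å for N2-C3 (0.18).

Where does the transition state lie? The transition state is reached at 49% of the stretch of the path in which the bonds change. How far have the bond changes come there? Judged by how far the bond changes have come at the transition state, 40% on average (under 40% early, over 60% late), the transition state is central; the per cent of the stretch says where it lies on the way, which is another measure. How high is the saddle point? The calculation gives a 22.2 kcal/mol barrier at B3LYP-D3(BJ)/def2-SVP in the gas phase, in electronic energy, above the complex of the two partners, and beside it stands a 25.7 kcal/mol barrier at ωB97M-V/def2-TZVP//B3LYP-D3(BJ)/def2-SVP in the gas phase, in electronic energy, above the complex of the two partners. The transition state is s-trans: the carbonyl group on C8 has its oxygen on the side of its bond to C8 away from the double bond C8-C3. The path runs in one stage.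

Beyond the saddle point, the atom pairs to read are again N5, C8 and N2, C3: the point at 97% of the stretch of the path in which the bonds change has an electronic energy at B3LYP-D3(BJ)/def2-SVP in the gas phase of 2.1 kcal/mol below the complex of the two partners, with 1.64 Å for N5-C8 (bond order 0.85), 1.52 Å for N2-C3 (0.96). From the point at 97% of that stretch the energy has 7.7 kcal/mol yet to fall to the minimum at the product end of the path. The step has a reaction energy of -9.8 kcal/mol at B3LYP-D3(BJ)/def2-SVP in the gas phase, in electronic energy, between the minima at the two ends of the path.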